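Here is today's step, so read it with me: `O=C(C(F)(F)F)[c:3]1cc[c:6]([O:9][CH2:2][CH:7]=[CH2:1])[cH:5][cH:8]1>>O=C(C(F)(F)F)[C:3]1=[CH:8][C@@H:5]([CH2:1][CH:7]=[CH2:2])[C:6](=[O:9])C=C1`. The forecaster thought about the six-membered ring before anything else: it would have to give up part of its benzene character on the way to a cyclohexadienone. The step drawn here, read from left to right, is a Claisen-type [3,3]-sigmatropic rearrangement of an allyl vinyl or allyl aryl ether, sulfide or amine.

What can you read off the drawing? O9 links ring carbon C6 to C2 of the allyl chain, and C5 is a ring neighbour of C6. C3, across the ring from C6, carries the trifluoroacetyl group. C5-C1 forms and O9-C2 breaks, while C6-O9 rises to a double bond, C2-C7 rises to a double bond and C7-C1 drops to a single bond. Six atoms make up the reacting ring: O9, C2, C7, C1, C5 and C6.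

How high should the climb be? The forecaster reasoned that losing the benzene ring would have to be paid for in the barrier. It expected a boat to cost more than a chair since the boat would force the two allyl fragments face to face.

And the geometry? The forecaster pictured O9-C2 stretched well beyond its normal length at the transition state, and it expected C5-C1 to be still long. It thought a boat would stretch that forming bond beyond its length in a chair. The forecaster reasoned that breaking and forming would have come about equally far, so the transition state should sit centrally along the path.

Now turn to the calculation. The path runs in one stage, and the saddle point has a single imaginary frequency of 318i cm-1.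

How high is it, then? Unless something else is named, barriers are counted from the minimum at the reactant end of the path and given in electronic energy, in the gas phase, at ωB97M-V/def2-TZVP//B3LYP-D3(BJ)/def2-SVP. The transition state computed for this step is a boat. The calculation gives a 44.8 kcal/mol barrier at ωB97M-V/def2-TZVP//B3LYP-D3(BJ)/def2-SVP in the gas phase, in electronic energy, above the minimum at the reactant end of the path. The blind forecast of 39.0 kcal/mol for the barrier in electronic energy above the minimum at the reactant end of the path at ωB97M-V/def2-TZVP//B3LYP-D3(BJ)/def2-SVP in the gas phase proved 5.8 kcal/mol too low. Between the two ends of the step stands a reaction energy of 12.6 kcal/mol at ωB97M-V/def2-TZVP//B3LYP-D3(BJ)/def2-SVP in the gas phase, in electronic energy, between the minima at the two ends of the path.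

Next, the distances. You begin with O9-C2 measuring 1.42 Å at the reactant end of the path, and the saddle point has O9-C2 measuring 2.24 Å at the transition state. The forecast of 1.95 Å for O9-C2 proved 0.29 Å too short. On the other side of the ring, the optimised structure has C5-C1 measuring 2.28 Å. The forecast of 2.25 Å for C5-C1 proved 0.03 Å too short, which counts as a hit. The dienone then closes that bond, with C5-C1 measuring 1.57 Å at the product end of the path.

How far has each bond come? Bond orders are Wiberg bond orders in the IAO basis and charges are IAO charges, at B3LYP-D3(BJ)/def2-SVP. The two bonds in question show a bond order of 0.33 for C5-C1 at the transition state and a bond order of 0.22 for O9-C2. At the oxygen-bearing carbon you find a bond order of 1.50 for C6-O9 and a bond order of 1.15 for C5-C6. Across the ring stand a bond order of 1.31 for C5-C8 and a bond order of 1.46 for C8-C3. The allyl chain carries a bond order of 1.55 for C2-C7 and a bond order of 1.42 for C7-C1.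

What about the atoms of the breaking bond? The start of the path has -0.31 e on O9 at the reactant end of the path, and the saddle point has -0.45 e on O9 at the transition state. Its partner goes from -0.04 e on C2 at the reactant end of the path to -0.15 e on C2 at the transition state.

Now put the bonds on a common scale. C5-C1 has made 35% of its change in bond order. O9-C2 has made 76% of its change in bond order. At the transition state, O9-C2 is further along than C5-C1, and along the path O9-C2 changes before C5-C1. Breaking and forming are thus less evenly advanced than the forecaster guessed. On average the two forming and breaking bonds stand at 56% of their change in bond order at the transition state, and the calculation gives a synchronicity of 0.63 at the transition state.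

Where, then, does the saddle point sit on the path? The blind forecast that the transition state would be central holds: the saddle point is central.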